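`CC[C@:3](C(C)C)([C:10](=[O:8])[O-:1])[N+:4](=[O:6])[O-:9]`

What do people mean by "the barrier" of this step, when one saddle point seems to come with several numbers?

Let us start with the structures, before any energy. The central carbon C3 carries four groups: an ethyl group, an isopropyl group, the carboxylate carbon C10 with its oxygens O8 and O1, and the nitro nitrogen N4 with its oxygens O6 and O9. As drawn, the negative charge of the carboxylate sits on O1, and N4 bears a positive charge beside the negative O9. The step as drawn is `CC[C@:3](C(C)C)([C:10](=[O:8])[O-:1])[N+:4](=[O:6])[O-:9]>>CC[C:3](C(C)C)=[N+:4]([O-:6])[O-:9].[C:10](=[O:8])=[O:1]`. As drawn, from left to right, this step is a loss of carbon dioxide from a nitroacetate anion.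

Now read it across from left to right. C10-C3 breaks, and C10 leaves with O8 and O1 as carbon dioxide. C10-O1 rises to a double bond. C3-N4 rises to a double bond, and N4-O6 drops to a single bond, so the anion on the right carries two negative oxygens on N4.

What would one expect from the structures alone? The forecaster reasoned that the four groups on C3 would raise the energy of the reactant, and that this cost would be released as C3 turns trigonal. It reasoned that the nitro group would take up the charge left on C3. The forecaster expected both effects to ease the barrier. The forecaster thought the departing carbon dioxide and the stable product anion would make the electronic reaction energy negative.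

Now for the numbers. Here the level is ωB97M-V/def2-TZVP//B3LYP-D3(BJ)/ma-def2-SVP (with p functions on hydrogen) in a conductor-like polarizable continuum model of water, energies are told in electronic energy and a barrier is measured from the reactant at its lowest located minimum, save where something else is named; the geometries were optimised in that medium too. The calculation finds a barrier of 18.4 kcal/mol at ωB97M-V/def2-TZVP//B3LYP-D3(BJ)/ma-def2-SVP (with p functions on hydrogen) in a conductor-like polarizable continuum model of water, in electronic energy, above the reactant at its lowest located minimum. On the height of that climb, the blind forecast of 21.0 kcal/mol for the barrier in electronic energy above the reactant at its lowest located minimum at ωB97M-V/def2-TZVP//B3LYP-D3(BJ)/ma-def2-SVP (with p functions on hydrogen) in a conductor-like polarizable continuum model of water turned out 2.6 kcal/mol too high.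

Now walk along the kinds of energy, each one a different number for the same saddle point. Next on the ladder stands a barrier of 16.5 kcal/mol at ωB97M-V/def2-TZVP//B3LYP-D3(BJ)/ma-def2-SVP (with p functions on hydrogen) in a conductor-like polarizable continuum model of water, in electronic energy with zero-point energy, above the reactant at its lowest located minimum. One rung on comes a barrier of 16.8 kcal/mol at ωB97M-V/def2-TZVP//B3LYP-D3(BJ)/ma-def2-SVP (with p functions on hydrogen) in a conductor-like polarizable continuum model of water, in enthalpy, above the reactant at its lowest located minimum. The free energy of activation is the difference in free energy between the saddle point and the reactant, the quantity that a rate expression takes. Its value here is a barrier of 15.4 kcal/mol at ωB97M-V/def2-TZVP//B3LYP-D3(BJ)/ma-def2-SVP (with p functions on hydrogen) in a conductor-like polarizable continuum model of water, in free energy (harmonic, 1 atm), above the reactant at its lowest located minimum. The treatment of the low modes brings a barrier of 15.8 kcal/mol at ωB97M-V/def2-TZVP//B3LYP-D3(BJ)/ma-def2-SVP (with p functions on hydrogen) in a conductor-like polarizable continuum model of water, in free energy (low modes after Grimme, 1 atm), above the reactant at its lowest located minimum. The standard state is the final choice, and it gives a barrier of 15.4 kcal/mol at ωB97M-V/def2-TZVP//B3LYP-D3(BJ)/ma-def2-SVP (with p functions on hydrogen) in a conductor-like polarizable continuum model of water, in free energy (harmonic, 1 M), above the reactant at its lowest located minimum and a barrier of 15.8 kcal/mol at ωB97M-V/def2-TZVP//B3LYP-D3(BJ)/ma-def2-SVP (with p functions on hydrogen) in a conductor-like polarizable continuum model of water, in free energy (low modes after Grimme, 1 M), above the reactant at its lowest located minimum.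

The kind of energy is one choice, and the level of theory is another. The geometries stay as they are while the energy is evaluated anew. On the geometries optimised at B3LYP-D3(BJ)/ma-def2-SVP (with p functions on hydrogen), the saddle point's and those of the minima on both sides, the barrier in electronic energy above the reactant at its lowest located minimum in a conductor-like polarizable continuum model of water comes to 13.4 kcal/mol at B3LYP-D3(BJ)/ma-def2-SVP (with p functions on hydrogen), 16.8 kcal/mol at M06-2X/def2-TZVP, 14.8 kcal/mol at PBE0-D3(BJ)/def2-TZVP, 16.4 kcal/mol at ωB97X-D/def2-TZVP and 18.4 kcal/mol at ωB97M-V/def2-TZVP.

That leaves the question of where the step leads. The path carries a reaction energy of 7.1 kcal/mol at B3LYP-D3(BJ)/ma-def2-SVP (with p functions on hydrogen) in a conductor-like polarizable continuum model of water, in electronic energy, between the minima at the two ends of the path. It also carries a reaction energy of 9.8 kcal/mol at ωB97M-V/def2-TZVP//B3LYP-D3(BJ)/ma-def2-SVP (with p functions on hydrogen) in a conductor-like polarizable continuum model of water, in electronic energy, between the minima at the two ends of the path. The calculation adds a reaction energy of 14.5 kcal/mol at ωB97M-V/def2-TZVP//B3LYP-D3(BJ)/ma-def2-SVP (with p functions on hydrogen) in a conductor-like polarizable continuum model of water, in electronic energy, between the separate, relaxed molecules of the two sides. The blind forecast of -6.0 kcal/mol for the reaction energy in electronic energy between the separate, relaxed molecules of the two sides at ωB97M-V/def2-TZVP//B3LYP-D3(BJ)/ma-def2-SVP (with p functions on hydrogen) in a conductor-like polarizable continuum model of water turned out 20.5 kcal/mol too low.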